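What did the forecaster have to go on? It had the drawn structures, the bonds that change, and the method by which the step was to be treated. It had no energy, no length and no bond order from the calculation.

The structures themselves are plain to read. The reactant `C[n:7]1[nH][n:2][n:9][c:1]1=O` is a five-membered ring of four nitrogens and one carbon, and that carbon, C1, carries an oxygen outside the ring. N7 bears the methyl group. The product `C[n:7]1[nH][n:2]1[N:9]=[C:1]=O` is a three-membered ring of three nitrogens, and N2 carries the chain that begins at N9 and runs through C1 to the oxygen. To get from one to the other, N7-C1 breaks and N7-N2 forms.

How did the forecaster reason from there? The forecaster judged the product to be much the poorer of the two structures in energy. It reasoned that the saddle point should therefore look like the small ring and should come late. The forecaster expected N7-N2 to be close to a bonding distance there, and it expected N7-C1 to be stretched a long way from its starting value. For the barrier, the forecaster argued that it should exceed the cost of reaching the product and should include the price of opening a delocalised ring.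

What does the geometry of the saddle point look like? The reacting atoms form a ring of four atoms. The new contact comes out with an N7-N2 distance of 1.72 Å at the transition state, and the forecast of 1.70 Å for N7-N2 came out 0.02 Å too short, which counts as a hit.

And the bond that opens? In the optimised reactant there is an N7-C1 distance of 1.40 Å at the reactant end of the path. The saddle point has an N7-C1 distance of 1.62 Å at the transition state. On this length, the forecast of 2.10 Å for N7-C1 came out 0.48 Å too long.

How far have the two bonds come in bond order? A word on the measure is needed here: the charges are IAO charges and the bond orders are of Wiberg's kind, in the IAO basis, at B3LYP-D3(BJ)/def2-SVP. By that measure N7-N2 stands at 60% of its change in bond order at the transition state, and N7-C1 stands at 37% of its change in bond order. The two forming and breaking bonds have made 49% of their change in bond order on average. Concerning the place of the saddle point along the path: the blind forecast that the transition state would be late does not hold: the transition state is central.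

How high is the climb? The convention comes before the value: unless something else is named, an energy here is an electronic energy at ωB97M-V/def2-TZVP on geometries from B3LYP-D3(BJ)/def2-SVP in the gas phase, and a barrier is counted from the minimum at the reactant end of the path. The calculation finds a 95.2 kcal/mol barrier in electronic energy above the minimum at the reactant end of the path at ωB97M-V/def2-TZVP//B3LYP-D3(BJ)/def2-SVP in the gas phase. The blind forecast of 55.0 kcal/mol for the barrier in electronic energy above the minimum at the reactant end of the path at ωB97M-V/def2-TZVP//B3LYP-D3(BJ)/def2-SVP in the gas phase came out 40.2 kcal/mol too low.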